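A: The problem. Take `[H]/N=C/[NH:5][CH:1]=O>>[H][H].[H]/N=C/[N:5]=[C:1]=O`. How high is the barrier above the reactant, and at the transition state, which of C1-H1 and H5-H1 has made the greater share of its change?

The RGD1 data set reports no path followed from this saddle point at a DFT level; it assigned the saddle point to this reaction with a trained classifier. The saddle point and the energies are the set's: electronic energies at B3LYP-D3/TZVP in the gas phase, each side as the set optimised it, each molecule on its own. Ours, at B3LYP-D3(BJ)/def2-SVP on the set's geometries, are the bond orders (Wiberg, IAO basis) and the IAO charges.

B: Read the structures before anything else. What is bonded to what?

A: In the reactant N5 bears H5 and is bonded to C1. C1 is the formyl carbon, with its oxygen and H1. In the products H5 and H1 sit in a molecule of their own, and N5 and C1 are drawn with a double bond between them.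

B: So which bonds change?

A: H5-H1 forms. C1-H1 breaks and N5-H5 breaks. N5-C1 rises to a double bond.

B: The two hydrogens leave from neighbouring atoms. What kind of transition state does that give?

A: The reacting atoms N5, C1, H1 and H5 form a ring of four atoms there.

B: Where do the hydrogens stand in that ring?

A: The optimised saddle point has H5-H1 at 0.99 Å and C1-H1 at 1.47 Å and N5-H5 at 1.40 Å at the transition state.

B: How far has each of the two bonds in the question changed?

A: By bond order, C1-H1 has made 56% of its change in bond order, and H5-H1 has made 35% of its change in bond order.

B: And the comparison asked for?

A: At the transition state, C1-H1 is further along than H5-H1.

B: What of the third bond, set against the new one?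

A: At the transition state, N5-H5 is further along than H5-H1.

B: Is the saddle point nearer one side as a whole?

A: On average the three forming and breaking bonds stand at 52% of their change in bond order at the transition state, and the transition state is central.

B: Now the energy. How high is the climb?

A: The calculation finds an 84.8 kcal/mol barrier above the reactant.

B: Where do the two products lie?

A: The step comes with a 25.1 kcal/mol reaction energy.

B: And the way back?

A: Adding the hydrogen molecule again meets a 59.7 kcal/mol reverse barrier above the separate products.

In short: a barrier of 84.8 kcal/mol above the reactant at B3LYP-D3/TZVP; C1-H1 further along than H5-H1 at the transition state.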